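On seeing `CC(C)[N:7]([NH2:6])[CH3:3]` beside `[H]/[N:5]=[CH:9]/N`, the forecaster thought at once of the methyl group. The drawn structures show what has to change. In the reactants C3 is bonded to N7 and H6 to N6, the two nitrogen atoms being neighbours in one molecule, while C9 and N5 share a double bond in the other. In the products `[H]/[N:6]=[N:7]/C(C)C` and `N[CH:9]([NH2:5])[CH3:3]`, C3 is attached to C9 and the former H6 to N5. Thus C9-C3 forms, N5-H6 forms, C3-N7 breaks and H6-N6 breaks. N7-N6 rises to a double bond, and C9-N5 drops to a single bond. The reacting atoms make a ring of six atoms at the transition state.

The forecaster reasoned that the costly part would be the handing of a saturated carbon from one heavy atom to another. It reasoned that a methyl group has neither a lone pair nor a pi system with which to bind both partners at once. C3 was therefore expected to be flattened and to be bound to N7 and to C9 at distances beyond those of ordinary single bonds. The forecaster thought that the transfer of a hydrogen atom would cost little by comparison and that the transfer of an alkyl group would set the height of the barrier. The forecaster argued that the amino group on C9 would feed electron density into the imine and would make C9 a poorer recipient of the methyl group. The forecaster judged that the isopropyl group on N7 would push the methyl group away somewhat. The stretched C3-N7 bond was expected to be the shorter of the two contacts of C3, and the new C9-C3 contact was expected to be a little longer. The forecaster pictured the carbon roughly equidistant in character between its two partners and the hydrogen further advanced, and from this it concluded that the transition state would be central.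

Bond orders (Wiberg, IAO basis) and IAO charges are ours, at B3LYP-D3(BJ)/def2-SVP on the geometries of the RGD1 data set. The saddle point and the energies are that set's own: electronic energies at B3LYP-D3/TZVP in the gas phase, each side as the set optimised it, each molecule on its own. The set assigned the saddle point to this reaction with a trained classifier, and it reports no path followed from it at a DFT level.

The geometry of the saddle point comes before the energies, and the methyl carbon is the place to look. The optimised structure has C9-C3 measuring 2.66 Å at the transition state. The forecast of 2.15 Å for C9-C3 was 0.51 Å too short. The other contact of the same carbon appears as C3-N7 measuring 2.33 Å. For this bond, the forecast of 2.05 Å for C3-N7 was 0.28 Å too short. Around the hydrogen atom the structure shows N5-H6 measuring 1.13 Å and H6-N6 measuring 1.49 Å.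

Bond orders say how much bonding goes with these distances. At the methyl carbon they give C9-C3 with a bond order of 0.23 and C3-N7 with a bond order of 0.39. The carbon thus lies more towards N7 than in the forecaster's roughly equidistant picture. The two bonds that only change their order appear as N7-N6 with a bond order of 1.54 and C9-N5 with a bond order of 1.42. Expressed as shares of the whole change, C9-C3 has made 23% of its change in bond order, and C3-N7 has made 62% of its change in bond order. For the two bonds to hydrogen, N5-H6 has made 67% of its change in bond order, and H6-N6 has made 69% of its change in bond order. C3-N7 is further along than C9-C3 at the transition state. The four forming and breaking bonds have made 55% of their change in bond order on average at the transition state. As to where the saddle point stands between the two sides, the blind forecast that the transition state would be central holds: this is a central transition state.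

The energies remain. The balance between the two sides is a reaction energy that comes to 3.6 kcal/mol. For the back reaction the data set has a 65.5 kcal/mol reverse barrier above the separate products. In the forward direction the calculation gives a barrier of 69.2 kcal/mol above the separate reactants. On this height, the blind forecast of 47.0 kcal/mol for the barrier was 22.2 kcal/mol too low.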